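`c1c(ccc(/[CH:7]=[CH:9]/C(=O)OCCc2ccccc2)c1)F.C1[CH:5]=[CH:8][CH:1]=[CH:4]1.c1(Nc2ccccc2)c(c(=O)c1Nc1ccccc1)=O`

Student: When the substrate and the cyclopentadiene join, what do the new bonds look like at the saddle point, and what does the step cost?

Tutor: Which of the new bonds, C7-C5 or C9-C4, is the shorter one at the transition state? We read the structures patiently, and then we answer that. The reaction as drawn is `c1c(ccc(/[CH:7]=[CH:9]/C(=O)OCCc2ccccc2)c1)F.C1[CH:5]=[CH:8][CH:1]=[CH:4]1.c1(Nc2ccccc2)c(c(=O)c1Nc1ccccc1)=O>>[CH:8]1=[CH:1][C@@H:4]2C[C@H:5]1[C@@H:7]([C@H:9]2C(OCCc1ccccc1)=O)c1ccc(cc1)F.c1cccc(c1)Nc1c(Nc2ccccc2)c(=O)c1=O`.

This is a Diels-Alder reaction of an unsaturated carbonyl compound with a squaramide beside it.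

Take the substrate: a double bond joins C9 and C7, C9 bears the ester group, and C7 bears the fluorophenyl group. In the cyclopentadiene, C5-C8 and C1-C4 are double bonds, C8-C1 is the single bond between them, and the ring methylene links C4 to C5. The diphenylsquaramide is drawn the same on both sides of the arrow.

In the product, C7-C5 and C9-C4 are new bonds. C9-C7, C5-C8 and C1-C4 each drop to a single bond, and C8-C1 rises to a double bond.

The two carbons of the substrate's double bond carry different groups. Does the transition state have one length for the forming bonds, or two? And what has become of the double bonds there?

How high is the climb to this structure?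

The origin of the energies and structures is a neural network potential, OrbMol v2. The potential imitates ωB97M-V/def2-TZVPD. A small network trained on similar steps at the potential's target DFT level corrected geometries and energies alike.

Take the lengths. C9-C4 at the saddle point, 2.28 Å, is longer than C7-C5, 2.17 Å. The finished bonds measure C7-C5 at 1.57 Å in the path's last minimum and C9-C4 at 1.58 Å at the path's product end.

Now the bonding itself. GFN2-xTB gave the Wiberg bond orders. For the new bonds the calculation shows a C7-C5 bond order of 0.33 in the transition state and a C9-C4 bond order of 0.26. The double bond of the substrate shows a C9-C7 bond order of 1.42. Inside the cyclopentadiene ring we find a C5-C8 bond order of 1.46, a C1-C4 bond order of 1.49 and a C8-C1 bond order of 1.39.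

Here the scale is gas-phase electronic energy, from the reactant-side minimum; in that minimum the molecules form one complex.

The step needs a barrier that comes to 17.9 kcal/mol. The start is one located arrangement of the partners, in one conformer, which need not be the lowest.

And where does the step come out? The calculation shows a -23.9 kcal/mol reaction energy, between the path's two minima, where the products remain together as one complex. The drawing leaves out a hydrogen bond from a hydrogen on nitrogen of the diphenylsquaramide to a carbonyl oxygen (two bonds from C9), present at all three points. The carbonyl group on the alkene lies away from the diene (exo), and the other approach is not told here.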